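How does the formyl group of this amide get onto the amide oxygen, and how high is the barrier of that step?

Let us take it slowly, beginning with the groups that sit on the reacting atoms of this step, `C[C:3](C)([CH:2]=O)[C:8](N)=[O:4]>>C[C:3](C)=[C:8](N)[O:4][CH:2]=O`. The steps of its class are taken from two public data sets and computed anew: those in which the same pattern of bonds between the same elements forms, breaks and changes in order.

Look at C3 in the reactant. It carries two methyl groups and two further carbons, C2 and C8, and it bears no hydrogen. C2 is the carbon of a formyl group: it holds one hydrogen and a doubly bonded oxygen. C8 is the carbon of a primary amide: it holds an amino group and the doubly bonded oxygen O4. C3 thus stands between two carbonyl carbons, and along the chain through C8 and C3 the atoms O4 and C2 lie three bonds apart. Neither structure carries a formal charge. Each side of the reaction is one molecule made of the same atoms, so the step is an isomerisation.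

Now the bonds. Four of them change: one forms, one breaks and two change in order. C2-O4 forms, joining the formyl carbon to the amide oxygen. C3-C2 breaks, and C3 loses the formyl group. C8-C3 rises to a double bond. C8-O4 drops to a single bond. At the saddle point the reacting atoms C2, C3, C8 and O4 form a ring of four atoms. No bond to hydrogen is among those that change.

The product is a formate ester: O4 now links the formyl carbon C2 to C8, a carbon of the new carbon-carbon double bond. C8 bears the amino group, and C3 bears the two methyl groups.

The geometries come from B3LYP-D3(BJ)/def2-SVP; the barriers, electronic energies in the gas phase, count from the minimum at the reactant end of the path. Between M06-2X/def2-TZVP and ωB97M-V/def2-TZVP this step's barrier moves by +0.2 kcal/mol: from 53.7 kcal/mol to 53.9 kcal/mol. Of its class 241 steps are computed alike: for them that move has a median of -0.4 kcal/mol, and eight of ten lie between -1.3 kcal/mol and +0.7 kcal/mol: this step lies inside that span. The class's median move, -0.4 kcal/mol, is small: what counts on a next step of this class computed alike is the allowance: the barrier at M06-2X/def2-TZVP with the median added came within 1.1 kcal/mol of the barrier at ωB97M-V/def2-TZVP in eight of ten or more of these steps. For this step too the sum came within the allowance: 53.3 kcal/mol, 0.6 kcal/mol from its barrier at ωB97M-V/def2-TZVP; taken as it is, the barrier at M06-2X/def2-TZVP misses that at ωB97M-V/def2-TZVP by 0.2 kcal/mol; this step is itself among the 241 steps counted.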